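Here is the step we take apart today, so read it atom by atom with me: `COC(=O)[C@@:6]12[C@H](C(=O)C(F)(F)F)C[C@@H:2]([CH:4]=[CH:3]1)[O:1][C:7]2=O>>COC(=O)[C:6]1=[CH:3][CH:4]=[CH:2]C[C@H]1C(=O)C(F)(F)F.O=[C:7]=[O:1]`. The forecaster thought that the departure of the bridge would be driven by the great stability of carbon dioxide and by the entropy gained on fragmentation. The step drawn here, read from left to right, is a retro-Diels-Alder loss of carbon dioxide from the bicyclic adduct of a 2-pyrone and an alkene.

What do you see in the reactant? A six-membered carbocycle runs through C6, C3, C4, C2, a methylene carbon and the carbon that bears the trifluoroacetyl group. C6 also carries the methyl ester group. A lactone bridge spans C6 and C2: C7 is bonded to C6, O1 is bonded to C2, and C7 and O1 are bonded to each other. Which bonds must go? Two bonds break, C6-C7 and C2-O1, and the bridge leaves as carbon dioxide. In the bridge, O1-C7 rises to a double bond, and in the ring, C3-C4 drops to a single bond, while C6-C3 and C4-C2 each rise to a double bond, so the product is a conjugated diene with the ester group on C6.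

Now think along with the forecaster. The diene left behind would be only a cyclohexadiene, and the forecaster judged that the driving force should be moderate. The forecaster inferred its barrier from a balance, with the fragmenting character expected to offset a loss of conjugation, but that premise was mistaken, since the step gains conjugation as the diene forms. What about the two lengths? The forecaster reasoned that the carbon-oxygen bond was the weaker and the more polar of the two. It reasoned that O1 could accommodate negative charge and that the allylic C2 could tolerate positive character. The forecaster thought that the ester group on C6 would help by conjugating with the developing double bond. And the look of the transition state? The forecaster pictured both bonds well stretched, with the carbon dioxide fragment still bent and clearly bonded. That should place the transition state roughly midway along the path.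

Let us open the calculation. Start with C6-C7: how far does it stretch? The optimised structures have C6-C7 measuring 1.55 Å at the reactant end of the path and C6-C7 measuring 1.89 Å at the transition state. The forecast of 2.28 Å for C6-C7 is 0.39 Å longer than the calculated value. And the carbon-oxygen bond? The same structures have C2-O1 measuring 1.45 Å at the reactant end of the path and C2-O1 measuring 2.06 Å at the transition state. The forecast of 2.10 Å for C2-O1 is 0.04 Å longer than the calculated value and counts as a hit.

A word on the measure we use next: by bond order is meant the Wiberg bond order in the IAO basis, by charge the IAO charge, at B3LYP-D3(BJ)/def2-SVP. How far has each bond come? At the saddle point you find a bond order of 0.50 for C6-C7 at the transition state and a bond order of 0.33 for C2-O1. What about the bonds of the new diene and of the carbon dioxide? The same structure has a bond order of 1.24 for C6-C3, a bond order of 1.36 for C4-C2 and a bond order of 1.50 for C3-C4, and the bridge shows a bond order of 1.51 for O1-C7. Now the progress of the two breaking bonds. C6-C7 stands at 44% of its change in bond order, and C2-O1 stands at 64% of its change in bond order. The two breaking bonds have made 54% of their change in bond order on average, with a synchronicity of 0.82 at the transition state. The blind forecast that the transition state would be central holds: the saddle point is central. The path runs in one stage.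

That leaves the energies, and you need their convention: unless something else is named, an energy here is a free energy (low modes after Grimme, 1 M) at ωB97M-V/def2-TZVP on geometries from B3LYP-D3(BJ)/def2-SVP in the gas phase, and a barrier is counted from the reactant at its lowest located minimum. What do the two ends of the step give? The calculation has a reaction energy of -21.0 kcal/mol in free energy (low modes after Grimme, 1 M) between the separate, relaxed molecules of the two sides at ωB97M-V/def2-TZVP//B3LYP-D3(BJ)/def2-SVP in the gas phase. And how high is the pass between them? The climb appears as a barrier in free energy (low modes after Grimme, 1 M) above the reactant at its lowest located minimum at ωB97M-V/def2-TZVP//B3LYP-D3(BJ)/def2-SVP in the gas phase that comes to 33.1 kcal/mol. The blind forecast of 29.0 kcal/mol for the barrier in free energy (low modes after Grimme, 1 M) above the reactant at its lowest located minimum at ωB97M-V/def2-TZVP//B3LYP-D3(BJ)/def2-SVP in the gas phase lies 4.1 kcal/mol under the calculated value.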